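How high is the barrier for `c1c(ccc(c1)OC)CSc1c2c([c:9](cc1)[Cl:8])non2.n1[n-:6]ccc1>>c1cc(SCc2ccc(OC)cc2)c2nonc2[c:9]1-[n:6]1nccc1.[Cl-:8]`, and how long are C9-N6 and C9-Cl8 in the transition state?

The forecaster reasoned that the fused ring of two nitrogens and an oxygen would be a strong electron acceptor, and that C9 should be quite electrophilic. It reasoned that negative charge entering the six-membered ring could spread onto that fused ring.

As drawn, the step is an attack of an anion on an aromatic carbon that bears a halogen.

Let us read what is drawn. C9 carries Cl8 and sits in a six-membered ring. That ring is fused to a five-membered ring with two nitrogens and one oxygen. The carbon across the ring from C9 carries a sulfur, and the sulfur carries a methoxybenzyl group. The pyrazolide is a five-membered ring with two adjacent nitrogens, and N6 bears the negative charge as drawn. Two bonds change: C9-N6 forms and C9-Cl8 breaks.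

The forecaster judged chloride to be a good leaving group and pyrazolide a nucleophile of modest strength. The barrier should include the lost electrostatic contact between the two partners and the disturbed six-membered ring, while strong acceptor stabilisation should offset part of that cost. The forecaster expected C9-N6 to be largely formed at the saddle point, but that bond should remain longer than a normal single bond. C9-Cl8 should be moderately stretched there, since the forecaster pictured a concerted step with chloride departing.

OrbMol v2 (a neural network potential) supplied energies and coordinates. As a convention, barriers start from the two partners' complex, in gas-phase free energy (298 K and 1 atm, low modes after Grimme).

Over the whole step the computation gives a -24.1 kcal/mol reaction energy, between the path's two minima, with the products still together as one complex. For the climb itself, the computed figure is a barrier of 10.3 kcal/mol. The blind guess of 10.0 kcal/mol for the barrier proved 0.3 kcal/mol too low. One arrangement and conformer of the partners was followed, and a lower one is not ruled out.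

Now the bonds themselves. Charges and Wiberg bond orders are those of GFN2-xTB. Take the new bond at the saddle point: it shows C9-N6 at 2.01 Å at the transition state. The forecast of 1.90 Å for C9-N6 turned out 0.11 Å too short. For scale, the product structure has a C9-N6 distance of 1.41 Å at the path's product end. The bond orders at the saddle point are a C9-N6 bond order of 0.36 at the saddle and a C9-Cl8 bond order of 0.95. On the electrons, the pyrazolide has given up electron density at the transition state, and the substrate has taken up electron density at the transition state.

Last comes the bond to chlorine. The reactant has C9-Cl8 measuring 1.72 Å at the reactant end of the path, and the saddle point has a C9-Cl8 separation of 1.75 Å at the transition state. The guess of 2.00 Å for C9-Cl8 was 0.25 Å too long. The potential aims to copy ωB97M-V/def2-TZVPD. The energy of the saddle point was lowered by three tenths of a kcal/mol, a shift fitted to DFT on steps of this kind.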